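A cyano group, a ring oxygen and a hydrogen sit on one carbon in the reactant of `C1C[C@H:2]([C:6]#[N:8])O1>>C1C[C@H:2]([N+:8]#[C-:6])O1`. Sorted by what happens to the bonds, this step stands with steps that start from one molecule, from two public data sets, recomputed at one level, in which likewise a carbon-nitrogen bond forms and a carbon-carbon bond breaks. Membership goes by the changing bonds and by which of them share an atom, not by what else the molecule bears; the largest member has 10 non-hydrogen atoms. The reactant `C1C[C@H:2]([C:6]#[N:8])O1` is an oxetane, a four-membered ring of three carbons and one oxygen, and it bears no formal charges. C2 is the ring carbon bonded to that oxygen on one side and to a methylene group on the other. Its two remaining substituents are a hydrogen and the cyano carbon C6, and C2 is drawn as a stereocentre. C6 is joined to N8 by a triple bond, and N8 is the terminal atom of the cyano group. The step takes this single molecule to an isomer of it, and two bonds change: N8-C2 forms and C6-C2 breaks. These two bonds share C2, and their other ends, N8 and C6, are the two atoms of the triple bond. New in the product `C1C[C@H:2]([N+:8]#[C-:6])O1` is an isocyano group on the ring: C2 now bears N8, N8 carries a formal positive charge, and C6, now terminal and bonded to N8 alone, carries a formal negative charge. Measured from the minimum at the reactant end of the path, the two barriers share one level, B3LYP-D3(BJ)/def2-SVP, which also gave geometries and harmonic frequencies; the gas counts as ideal, 1 atm, 298.15 K; in this class one molecule passes through the saddle point. A Gibbs free energy of activation adds to the electronic barrier the changes in zero-point energy, thermal enthalpy and, times minus the temperature, entropy. In free energy the barrier of this step reads 55.1 kcal/mol, in electronic energy 56.9 kcal/mol: they differ by the correction, -1.8 kcal/mol. In the 250 steps counted for this class the median correction is -2.0 kcal/mol, four in five from -3.3 kcal/mol to -1.3 kcal/mol; this step's correction lies inside that range. With only the electronic barrier of a further step in hand: take off 2.0 kcal/mol, keep 1.3 kcal/mol as margin; at least four of five counted steps lay inside. What the median correction gives here, 54.9 kcal/mol, misses the computed 55.1 kcal/mol by 0.2 kcal/mol: inside the margin.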